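`CC[C:2]#[N+:1][CH2-:9].COc1ccc([C:8]#[CH:6])cc1`

An ethyl group sits on C2. C9 is a methylene end with the formal negative charge, and N1, between C9 and C2, has the formal positive charge. In the other partner, C6 is the terminal alkyne carbon with its hydrogen, and C8 carries the methoxyphenyl ring. The step as drawn is `CC[C:2]#[N+:1][CH2-:9].COc1ccc([C:8]#[CH:6])cc1>>CC[C:2]1=[N:1][CH2:9][C:8](c2ccc(OC)cc2)=[CH:6]1`.

The step drawn here, read from left to right, is a 1,3-dipolar cycloaddition of a nitrile ylide to an alkyne.

Two bonds form, C2-C6 and C9-C8. The product holds a five-membered ring.

What should these structures do? The forecaster judged the dipole to be high in energy and strongly nucleophilic. It reasoned that the bent dipole would distort readily toward the saddle geometry. The methoxyphenyl group should do little to lower the empty orbital of the alkyne. Joining C9 to the aryl-bearing C8 should cost a little too. The ethyl group should matter little.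

What about the energy released? The forecaster reasoned that two new carbon-carbon single bonds would replace one alkyne pi bond and the weak pi system of the dipole. It expected aryl conjugation in the product to add a further gain.

How high is the barrier? Unless something else is named, an energy here is an electronic energy at ωB97M-V/def2-TZVP on geometries from B3LYP-D3(BJ)/def2-SVP in the gas phase, and a barrier is counted from the separated molecules. The calculation finds a barrier of 8.8 kcal/mol in electronic energy above the separated molecules at ωB97M-V/def2-TZVP//B3LYP-D3(BJ)/def2-SVP in the gas phase. The blind forecast of 11.0 kcal/mol for the barrier in electronic energy above the separated molecules at ωB97M-V/def2-TZVP//B3LYP-D3(BJ)/def2-SVP in the gas phase lies 2.2 kcal/mol over the calculated value.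

Does that number change with the kind of energy? Zero-point energy is the vibrational energy that a molecule keeps even in its lowest state. Counting it yields a barrier of 9.2 kcal/mol in electronic energy with zero-point energy above the separated molecules at ωB97M-V/def2-TZVP//B3LYP-D3(BJ)/def2-SVP in the gas phase. Enthalpy brings a barrier of 9.2 kcal/mol in enthalpy above the separated molecules at ωB97M-V/def2-TZVP//B3LYP-D3(BJ)/def2-SVP in the gas phase. The next kind of energy brings a barrier of 20.3 kcal/mol in free energy (harmonic, 1 atm) above the separated molecules at ωB97M-V/def2-TZVP//B3LYP-D3(BJ)/def2-SVP in the gas phase. Treating the low modes separately brings a barrier of 22.1 kcal/mol in free energy (low modes after Grimme, 1 atm) above the separated molecules at ωB97M-V/def2-TZVP//B3LYP-D3(BJ)/def2-SVP in the gas phase. A new standard state brings a barrier of 18.4 kcal/mol in free energy (harmonic, 1 M) above the separated molecules at ωB97M-V/def2-TZVP//B3LYP-D3(BJ)/def2-SVP in the gas phase. With both choices made, the saddle point has a barrier of 20.2 kcal/mol in free energy (low modes after Grimme, 1 M) above the separated molecules at ωB97M-V/def2-TZVP//B3LYP-D3(BJ)/def2-SVP in the gas phase.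

What does the level of theory do? Keeping the structures of the saddle point and of the minima on both sides as B3LYP-D3(BJ)/def2-SVP gave them, the barrier in electronic energy above the separated molecules in the gas phase is 5.7 kcal/mol at B3LYP-D3(BJ)/def2-SVP, 10.2 kcal/mol at B3LYP/6-31G(d), 8.9 kcal/mol at ωB97X-D/6-311+G(d,p), 7.9 kcal/mol at ωB97X-D/def2-SVP and 8.8 kcal/mol at ωB97M-V/def2-TZVP. Each can be set against the level that produced the geometries. Going from B3LYP-D3(BJ)/def2-SVP to B3LYP/6-31G(d)//B3LYP-D3(BJ)/def2-SVP, in electronic energy in the gas phase, raises the barrier, counted from the separated molecules, by 4.5 kcal/mol. Likewise, going from B3LYP-D3(BJ)/def2-SVP to ωB97X-D/6-311+G(d,p)//B3LYP-D3(BJ)/def2-SVP, in electronic energy in the gas phase, raises the barrier, counted from the separated molecules, by 3.2 kcal/mol. In the third comparison, going from B3LYP-D3(BJ)/def2-SVP to ωB97X-D/def2-SVP//B3LYP-D3(BJ)/def2-SVP, in electronic energy in the gas phase, raises the barrier, counted from the separated molecules, by 2.2 kcal/mol.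

What does a surrounding continuum do? Going from the gas phase to a conductor-like polarizable continuum model of acetonitrile at B3LYP-D3(BJ)/def2-SVP, in electronic energy, raises the barrier, counted from the separated molecules, by 1.6 kcal/mol. With the second model, going from the gas phase to the SMD (solvation model based on density) continuum model of acetonitrile at B3LYP-D3(BJ)/def2-SVP, in electronic energy, raises the barrier, counted from the separated molecules, by 1.6 kcal/mol. With the other solvent, going from the gas phase to a conductor-like polarizable continuum model of toluene at B3LYP-D3(BJ)/def2-SVP, in electronic energy, moves the barrier, counted from the separated molecules, by 0.9 kcal/mol, which counts as about the same. Its second model completes the set: going from the gas phase to the SMD (solvation model based on density) continuum model of toluene at B3LYP-D3(BJ)/def2-SVP, in electronic energy, raises the barrier, counted from the separated molecules, by 1.3 kcal/mol.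

Where does the step lead? The path ends with a reaction energy of -93.7 kcal/mol in electronic energy between the minima at the two ends of the path at ωB97M-V/def2-TZVP//B3LYP-D3(BJ)/def2-SVP in the gas phase. The same path carries a reaction energy of -90.1 kcal/mol in electronic energy between the minima at the two ends of the path at B3LYP-D3(BJ)/def2-SVP in the gas phase. The two sides show a reaction energy of -97.2 kcal/mol in electronic energy between the separate, relaxed molecules of the two sides at ωB97M-V/def2-TZVP//B3LYP-D3(BJ)/def2-SVP in the gas phase. The blind forecast of -66.0 kcal/mol for the reaction energy in electronic energy between the separate, relaxed molecules of the two sides at ωB97M-V/def2-TZVP//B3LYP-D3(BJ)/def2-SVP in the gas phase lies 31.2 kcal/mol over the calculated value.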